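`C[C@H:1]1[CH:6]=[C:5](c2ccco2)[CH2:8][S:3]1(=O)=O`

Structures, then. The left side holds one ring of five atoms with a sulfur in it. S3 carries two oxygen atoms and is bonded to C1 and C8. C1 carries a methyl group and one hydrogen, and it is a stereocentre as drawn. C8 is a plain methylene. C1 is bonded to C6, C8 is bonded to C5, and the drawn double bond joins C6 and C5. C6 has one hydrogen. C5 carries the furan ring.

Written out, the step is `C[C@H:1]1[CH:6]=[C:5](c2ccco2)[CH2:8][S:3]1(=O)=O>>C/[CH:1]=[CH:6]/[C:5](c1ccco1)=[CH2:8].O=[S:3]=O`.

As drawn, from left to right, this step is a cheletropic loss of sulfur dioxide from a 3-sulfolene to a diene.

Now the bonds. C1-S3 breaks. C8-S3 breaks. That makes two bonds lost at S3 and none formed. C1-C6 rises to a double bond, C5-C8 rises to a double bond, and C6-C5 drops to a single bond. S3 departs with its two oxygen atoms. The four carbons C1, C6, C5 and C8 stay in one open chain, with the methyl group on C1 and the furan ring on C5.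

The two carbons on S3 differ. One bears the methyl group, the other bears two hydrogens. So I have several things to settle. Do C1-S3 and C8-S3 change together, or one after the other? If one goes ahead, which one? Where on the path does the transition state lie? How high is it? What is the energy between the two ends of the path?

I fix my terms. Bond orders are Wiberg bond orders in the IAO basis. Barriers are counted from the minimum at the reactant end of the path; unless something else is named they are given in electronic energy, in the gas phase, at B3LYP-D3(BJ)/def2-SVP.

Now I walk the path from the reactant end. My eye goes to the two bonds to sulfur and to the height. 2% into the stretch of the path in which the bonds change, the electronic energy at B3LYP-D3(BJ)/def2-SVP in the gas phase stands at 5.2 kcal/mol above the minimum at the reactant end of the path; C1-S3 is 1.92 Å long (bond order 0.67), C8-S3 is 1.85 Å long (0.73).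

Next I look for the top. The transition state lies at 55% of the stretch of the path in which the bonds change. I read the same two bonds at that spot. 55% into the stretch of the path in which the bonds change, the electronic energy at B3LYP-D3(BJ)/def2-SVP in the gas phase stands at 18.3 kcal/mol above the minimum at the reactant end of the path; C1-S3 is 2.48 Å long (bond order 0.26), C8-S3 is 2.07 Å long (0.51).

I commit to that top as the barrier of the step. The calculation puts the climb at a barrier of 18.3 kcal/mol in electronic energy above the minimum at the reactant end of the path at B3LYP-D3(BJ)/def2-SVP in the gas phase. Beside it I set a barrier of 31.9 kcal/mol in electronic energy above the minimum at the reactant end of the path at ωB97M-V/def2-TZVP//B3LYP-D3(BJ)/def2-SVP in the gas phase.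

How do I place this saddle point on the path? Judged by how far the bond changes have come, the transition state is central.

Now the question of the two bonds. At the top, which one has come further? At the transition state, C1-S3 is further along than C8-S3. I take each bond in turn. C1-S3 reaches half of its change at 46% of the stretch of the path in which the bonds change, and C8-S3 reaches half of its change at 64% of that stretch. That settles the sequence. Along the path C8-S3 lags behind C1-S3.

What shape does the whole path have, then? The path runs in two stages through a single transition state, with no minimum between them.

Past the top I take one further point and read the two sulfur bonds again. 99% into the stretch of the path in which the bonds change, the electronic energy at B3LYP-D3(BJ)/def2-SVP in the gas phase stands at 8.5 kcal/mol above the minimum at the reactant end of the path; C1-S3 is 2.92 Å long (bond order 0.03), C8-S3 is 2.68 Å long (0.11). At 99% of that stretch the path is not yet at its end: the energy there lies 6.8 kcal/mol above the minimum at the product end of the path. The step has a reaction energy in electronic energy between the minima at the two ends of the path at B3LYP-D3(BJ)/def2-SVP in the gas phase that comes to 1.7 kcal/mol. B3LYP-D3(BJ)/def2-SVP puts this step's reaction energy too low: on the same geometries ωB97M-V/def2-TZVP gives +13.9 kcal/mol.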